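The ring of atoms in which the bonds change can be read from the reaction as drawn, `N#C[C:8]#[N+:7][O-:5].CO/[CH:1]=[CH:2]/C=O>>CO[C@@H:1]1[O:5][N:7]=[C:8](C#N)[C@H:2]1C=O`: at the transition state the reacting atoms C8, N7, O5, C1 and C2 form a ring of five. Three of these atoms belong to the nitrile oxide `N#C[C:8]#[N+:7][O-:5]`, in which C8 carries a cyano group and is joined by a triple bond to N7, and N7 is bonded to O5. The formal charges as drawn are plus on N7 and minus on O5. The other two belong to the alkene `CO/[CH:1]=[CH:2]/C=O`, in which C1 carries a methoxy group, C2 carries a formyl group, and a double bond joins them. Each partner thus offers two ends, C8 and O5 on one side, C1 and C2 on the other. The product `CO[C@@H:1]1[O:5][N:7]=[C:8](C#N)[C@H:2]1C=O` pairs C8 with C2 and O5 with C1, which places O5 on the carbon bearing the methoxy group and C8 on the carbon bearing the formyl group. Two bonds form, C8-C2 and O5-C1. C2-C1 drops to a single bond, and C8-N7 drops to a double bond. As drawn, the product bears no formal charge and holds a five-membered ring of C1, O5, N7, C8 and C2, with the cyano group on C8 as a substituent. C1 and C2 each keep their hydrogen and are drawn as stereocentres. Every atom of both partners is found in the product, and nothing leaves.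

Each number in a solvent rests on single points at the gas-phase geometries, in electronic energy at B3LYP-D3(BJ)/def2-SVP, and is set against the gas phase; the barrier is counted from the complex of the two partners; up to 0.5 kcal/mol counts as about the same. For this step the calculation gives a barrier of 14.6 kcal/mol in the gas phase. In the transition state of this step the formyl group is s-cis to the reacting C2-C1 double bond. With the conductor-like model, acetonitrile lowers the barrier by 1.8 kcal/mol; toluene lowers it by 1.0 kcal/mol. With SMD, acetonitrile lowers the barrier by 2.2 kcal/mol; toluene lowers it by 0.9 kcal/mol. For each solvent the two continuum models, the conductor-like one and SMD, give barriers within 0.5 kcal/mol of each other. Charges are IAO charges. The labelled atoms are C8, N7 and O5 of the nitrile oxide and C1 and C2 of the alkene, and at them C8-C2 and O5-C1 form, C8-N7 drops to a double bond and C2-C1 drops to a single bond. Signs aside, the labelled atoms bear 0.16 e less charge at the transition state than at the reactant end of the path. Take 100 steps computed alike whose labelled atoms bear over 0.10 e less charge, signs aside, at the transition state: acetonitrile in the conductor-like model lowers the barrier in 31 of them, leaves it about the same in 36 and raises it in 33; this step is among the 31 with the lower barrier; in SMD acetonitrile lowers this step's barrier.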